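`C[C:2](=[O:8])[C:3](c1ccncc1)=[C:9]=[O:10].[CH2:1]=[O:7]>>C[C:2]1=[C:3](c2ccncc2)[C:9](=[O:10])[O:7][CH2:1][O:8]1`

`C[C:2](=[O:8])[C:3](c1ccncc1)=[C:9]=[O:10].C[CH:1]=[O:7]>>C[C:2]1=[C:3](c2ccncc2)[C:9](=[O:10])[O:7][C@H:1](C)[O:8]1`

One class holds both reactions shown: taken from left to right as drawn, either one is a [4+2] cycloaddition of an alpha-oxoketene with a carbonyl compound to a 1,3-dioxin-4-one.

Both reactions have one alpha-oxoketene on the left-hand side: C2 bears a methyl group and the ketone oxygen O8, C3 bears a pyridine ring through the ring carbon opposite the ring nitrogen, and C3 is doubly bonded to C9, which is doubly bonded to O10. Its partner on that side is a carbonyl compound with the double bond C1-O7. The right-hand side of each reaction holds one molecule, with a six-membered ring of C1, O7, C9, C3, C2 and O8. Two bonds stand on the right-hand side that the left-hand side lacks: O8-C1 forms between the ketone oxygen and the partner's carbon, and C9-O7 forms between the ketene carbon and the partner's oxygen. No connection between two atoms is gone. O8-C2, C3-C9 and C1-O7 each drop to a single bond, and C2-C3 rises to a double bond. The one group that is changed stands on C1. In the hydrogen member, C1 carries two hydrogen atoms; in the methyl member, it carries one hydrogen atom and a methyl group. The changed group is therefore bonded directly to an atom whose bonds change. On the left-hand side, that atom is the carbonyl carbon C1; on the right-hand side, it is the ring carbon C1, bonded to both O7 and O8.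

Two reaction energies within 1.0 kcal/mol of each other are too close to call; otherwise the more negative one is named as the lower; gas phase and electronic energy are common to the four reaction energies; at neither level is a structure relaxed again: reactants and products stand as optimised at B3LYP-D3(BJ)/def2-SVP; right-hand side less left-hand side, taken between the separate, relaxed molecules of the two sides: that is either member's reaction energy. The hydrogen member has a reaction energy of -37.8 kcal/mol at B3LYP-D3(BJ)/def2-SVP, the methyl member one of -35.5 kcal/mol: the hydrogen member is lower in reaction energy by 2.3 kcal/mol. At ωB97M-V/def2-TZVP the reaction energy of the hydrogen member is -37.0 kcal/mol and that of the methyl member -34.9 kcal/mol; the difference comes to 2.1 kcal/mol, and the lower value belongs to the hydrogen member. The difference, the methyl member's reaction energy less the hydrogen member's, is itself a reaction energy: that of a formal exchange, the methyl member's reaction run forwards and the hydrogen member's run backwards. As the level changes, the hydrogen member's reaction energy shifts by +0.8 kcal/mol, the methyl member's by +0.6 kcal/mol; that takes the difference from +2.3 kcal/mol to +2.1 kcal/mol: a change of 0.2 kcal/mol. In this class, where 824 pairs of 468 reactions are counted, a pair's difference changes by a median of 0.6 kcal/mol, against 1.3 kcal/mol for a reaction energy alone, both as sizes; in eight pairs out of ten the change is 1.4 kcal/mol or less; a lower member can be named at B3LYP-D3(BJ)/def2-SVP in 551 pairs: at ωB97M-V/def2-TZVP the same member is lower in 472, the other in 1, and the call is too close in 78; that count includes this pair. On a further pair from this class, the difference at ωB97M-V/def2-TZVP can be put equal to the one at B3LYP-D3(BJ)/def2-SVP, a rule that is off by 1.4 kcal/mol or less eight times out of ten; of the 551 ranked pairs the ranking survives in 472; single reaction energies are shifted at least twice as much, 1.3 kcal/mol against 0.6 kcal/mol in the median; the counts compare one setting with the other and give no verdict on either level. Held against that rule, this pair's difference changes by 0.2 kcal/mol, within the rule's 1.4 kcal/mol; the hydrogen member stays the lower member, at B3LYP-D3(BJ)/def2-SVP and at ωB97M-V/def2-TZVP.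

How often such an estimate holds was counted on some computed cases of the class; for further cases it may hold less often.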